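`C[C:7](=[O:5])[C@H:8](c1cccnc1)[SiH3:9]`

Start with what is drawn. C8 carries a silyl group, a pyridine ring and a hydrogen. Its neighbour C7 is a carbonyl carbon with a methyl group and the oxygen O5. Here is the step: `C[C:7](=[O:5])[C@H:8](c1cccnc1)[SiH3:9]>>C/[C:7]([O:5][SiH3:9])=[CH:8]\c1cccnc1`. The step drawn here, read from left to right, is a 1,3-shift of a silyl group from carbon to oxygen. Which bonds must change? Si9-O5 forms and Si9-C8 breaks. In the drawing, C8-C7 rises to a double bond and C7-O5 drops to a single bond.

What would you expect from these structures alone, with no computer at hand? The forecaster reasoned that O5 would lie within reach of Si9. It pictured silicon bound to C8 and O5 at once in a cyclic arrangement. The forecaster argued that silicon would expand its coordination and accept the oxygen lone pair before the carbon-silicon bond let go. Si9-O5 should therefore develop first, with Si9-C8 lengthening behind it. The transition state should lie near the middle of the path, with bond formation to oxygen advanced and cleavage from carbon only partly done. The forecaster expected a single concerted stage. The forecaster also reasoned that the partial loss of the carbon-silicon bond would be a cost in the barrier.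

Now follow the path. Unless something else is named, barriers are counted from the minimum at the reactant end of the path and given in electronic energy, in the gas phase, at B3LYP-D3(BJ)/def2-SVP. Charges are IAO charges and bond orders are Wiberg bond orders in the IAO basis. Watch Si9-O5 and Si9-C8 as you go. 24% into the stretch of the path in which the bonds change, the electronic energy at B3LYP-D3(BJ)/def2-SVP in the gas phase stands at 13.7 kcal/mol above the minimum at the reactant end of the path; Si9-O5 is 2.29 Å long (bond order 0.14), Si9-C8 is 2.02 Å long (0.76).

Where does the transition state lie? The transition state lies at 57% of the stretch of the path in which the bonds change. Look at Si9-O5 and Si9-C8 at that saddle point. 57% into the stretch of the path in which the bonds change, the electronic energy at B3LYP-D3(BJ)/def2-SVP in the gas phase stands at 26.1 kcal/mol above the minimum at the reactant end of the path; Si9-O5 is 1.94 Å long (bond order 0.43), Si9-C8 is 2.25 Å long (0.40). As for position, the blind forecast that the transition state would be central holds: judged by how far the bond changes have come at the transition state, 54% on average (under 40% early, over 60% late), the transition state is central; the per cent of the stretch says where it lies on the way, which is another measure.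

How high is the climb? The calculation gives a 23.2 kcal/mol barrier in electronic energy above the minimum at the reactant end of the path at ωB97M-V/def2-TZVP//B3LYP-D3(BJ)/def2-SVP in the gas phase. Beside it stands a 26.1 kcal/mol barrier in electronic energy above the minimum at the reactant end of the path at B3LYP-D3(BJ)/def2-SVP in the gas phase. The blind forecast of 28.0 kcal/mol for the barrier in electronic energy above the minimum at the reactant end of the path at B3LYP-D3(BJ)/def2-SVP in the gas phase proved 1.9 kcal/mol too high, which counts as a hit.

Do Si9-O5 and Si9-C8 change together or one after the other? At the transition state, Si9-C8 and Si9-O5 are about equally far along. Now take each of the two bonds on its own. Si9-O5 reaches half of its change at 55% of the stretch of the path in which the bonds change, and Si9-C8 reaches half of its change at 55% of that stretch. Concerning the sequence, the blind forecast that Si9-O5 would change before Si9-C8 along the path stays open: the calculation does not settle it. The forecast that the path would run in one stage holds: along the path the bonds change in one stage.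

At 57% of the stretch of the path in which the bonds change, the path is not yet at its end: the energy there lies 34.9 kcal/mol above the minimum at the product end of the path. Last comes a reaction energy that comes to -8.8 kcal/mol in electronic energy between the minima at the two ends of the path at B3LYP-D3(BJ)/def2-SVP in the gas phase.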